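I read the step as drawn: `[C@H]1([C@](C)(C[C@H]2NC(C(=C2C1)C)=O)C=C)[C:6](=[CH2:2])C(=O)OC.C[CH:7]C>>[CH2:2]([CH:7](C)C)[C:6]([C@H]1CC2[C@@H](C[C@]1(C)C=C)NC(=O)C=2C)C(=O)OC`. One bond has to form: C2-C7. No bond has to break as drawn. C6-C2 becomes a single bond. Now I check what sits on these atoms. C2 is the methylene end of the alkene and carries two hydrogens. C6 carries the ester group and a ring carbon. C7 is the radical carbon of the isopropyl radical, with two methyl groups on it. Further off, the substrate has a six-membered ring fused to a five-membered ring that holds the amide group. It bears a vinyl group as well. The drawing leaves those parts unchanged. In the product, the unpaired electron sits on C6, next to the ester group. What happens here is an attack of a carbon radical on the methylene carbon of an alkene that bears a carbonyl group.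

I have two open questions about geometry. How far apart are C2 and C7 at the saddle? And how long is C6-C2 there? I begin with the substrate, which has C6-C2 at 1.33 Å in the path's first minimum. The transition state has C2-C7 measuring 2.36 Å in the transition state and C6-C2 at 1.35 Å at the saddle point. The product has a C2-C7 distance of 1.55 Å at the product end of the path and C6-C2 at 1.49 Å at the path's product end.

Next I ask how high the barrier is and where the energy of the step comes out. For the energies, the measure is gas-phase free energy (Grimme's treatment of low modes, 1 atm and 298 K), from the complex of the two partners. A neural network potential named OrbMol v2 yielded both energies and geometries. The calculation returns a barrier of 4.6 kcal/mol. For the whole step I get a -24.2 kcal/mol reaction energy, between the two end minima. Just one starting conformer and arrangement of the partners was followed. The potential aims to copy ωB97M-V with def2-TZVPD.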